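In the alkyne `[CH:6]#[C:8]C`, C8 bears a methyl group and C6 is the terminal carbon, with one hydrogen of its own. In the sulfenic acid `CC(C)[S:5][OH:9]`, S5 bears an isopropyl group and O9, and O9 bears H9. The step as drawn, with its labels, is `C[C:8]#[CH:6].CC(C)[S:5][OH:9]>>CC(C)[S@@:5]([C:8](C)=[CH2:6])=[O:9]`. The step drawn here, read from left to right, is a syn addition of a sulfenic acid to an alkyne over five centres, giving the vinyl sulfoxide. The product `[CH2:6]=[C:8](C)[S@@:5](=[O:9])C(C)C` is that vinyl sulfoxide. Two bonds form: C8-S5 forms, joining the internal alkyne carbon to sulfur, and C6-H9 forms at the terminal carbon. One bond breaks, O9-H9, and H9 passes from oxygen to C6. C6-C8, triple in the alkyne, is a double bond in the product. C8 carries the methyl group and S5, and C6 is a methylene end with two hydrogens. S5 carries the isopropyl group, C8 and O9, with the sulfur-oxygen bond drawn double, and it is drawn as a stereocentre.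

The two levels differ in how the energy is computed, not in the structures: the geometries are those of B3LYP-D3(BJ)/def2-SVP; electronic energies in the gas phase are used throughout; reaction energies are differences between the separate, relaxed molecules of the two sides. At B3LYP/def2-SVP this step's reaction energy is -19.5 kcal/mol; at B3LYP-D3(BJ)/def2-SVP it is -26.8 kcal/mol; the shift is -7.3 kcal/mol. Among the 339 steps counted for this class, the shift has its median at -6.9 kcal/mol; -9.5 kcal/mol to -5.3 kcal/mol holds eight of ten; this step, one of those counted, lies inside that span. For a further step of this class, take 6.9 kcal/mol off its reaction energy at B3LYP/def2-SVP to estimate the one at B3LYP-D3(BJ)/def2-SVP; 2.6 kcal/mol is the margin, that span's farthest reach from its median; such a margin covers the move from one level to the other and says nothing of the error left at the second. Applied to this step, the rule turns -19.5 kcal/mol into -26.4 kcal/mol (less 6.9 kcal/mol); the value computed at B3LYP-D3(BJ)/def2-SVP is -26.8 kcal/mol; the two values lie 0.4 kcal/mol apart, inside the margin; if the 6.9 kcal/mol is left out, the gap comes to 7.3 kcal/mol.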